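We begin with the ring of five atoms in which the bonds change, and we write it out for one member: `N#Cc1cccc([N:1]=[N+:9]=[N-:7])c1.O=C1OC[CH:8]=[CH:2]1>>N#Cc1cccc([N:1]2[N:9]=[N:7][C@H:2]3C(=O)OC[C@@H:8]23)c1`. Let us walk round that ring. Three of its atoms, N1, N9 and N7, are the nitrogen chain of `N#Cc1cccc([N:1]=[N+:9]=[N-:7])c1`, and the other two, C8 and C2, are the doubly bonded carbons of `O=C1[CH:2]=[CH:8]CO1`. C2 stands next to the carbonyl carbon, and C8 stands next to the ring methylene. Two bonds form, N1-C8 and N7-C2, and they close the new five-membered ring. C8-C2 drops to a single bond, and N1-N9 drops to a single bond as well. All four members share this drawing.

What varies is the group on N1, and the carbonyl partner stays the same throughout. Here are the other three nitrogen chains: `C=C[N:1]=[N+:9]=[N-:7]`, `[N-:7]=[N+:9]=[N:1]c1ccc([N+](=O)[O-])cc1` and `[N-:7]=[N+:9]=[N:1]c1cccc([N+](=O)[O-])c1`. N1 is the end of the chain that bonds to C8, so each group sits directly on a reacting atom. The vinyl member carries a two-carbon chain on N1, with its double bond right at the nitrogen. The other three carry a benzene ring on N1, and we can sort them by what is drawn on that ring. The 3-cyanophenyl and 3-nitrophenyl members have their group meta to N1, and the 4-nitrophenyl member has its group para to N1. The 3-nitrophenyl and 4-nitrophenyl members share the nitro group and differ in its place, while the 3-cyanophenyl and 3-nitrophenyl members share the place and differ in the group.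

So we have three questions for the board. How high is the barrier for each member? Which other quantity moves from member to member along with it? And what does the saddle point look like in each case?

For the energies we need a convention: unless something else is named, barriers are counted from the separated molecules and given in electronic energy, in the gas phase, at ωB97M-V/def2-TZVP//B3LYP-D3(BJ)/def2-SVP. We write the four barriers in one line. In rising order of the barrier in electronic energy above the separated molecules at ωB97M-V/def2-TZVP//B3LYP-D3(BJ)/def2-SVP in the gas phase: the 3-nitrophenyl member, 19.4 kcal/mol, and the 3-cyanophenyl member, 19.5 kcal/mol, and the 4-nitrophenyl member, 20.0 kcal/mol, and the vinyl member, 20.1 kcal/mol, about the same. Our line covers a range of 0.7 kcal/mol between the lowest and the highest value of the barrier in electronic energy above the separated molecules at ωB97M-V/def2-TZVP//B3LYP-D3(BJ)/def2-SVP in the gas phase in the series.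

Beneath those barriers we write a second line, for the energy of the reaction itself. In rising order of the reaction energy in electronic energy between the separate, relaxed molecules of the two sides at ωB97M-V/def2-TZVP//B3LYP-D3(BJ)/def2-SVP in the gas phase: the vinyl member, -26.9 kcal/mol; the 3-nitrophenyl member, -25.3 kcal/mol, and the 3-cyanophenyl member, -24.8 kcal/mol, and the 4-nitrophenyl member, -24.7 kcal/mol, about the same.

Now we turn to the saddle point. Bond orders are Wiberg bond orders in the IAO basis, at B3LYP-D3(BJ)/def2-SVP. Where do the four saddle points stand on the path? The transition state is early in all four members. Which of the two new bonds has come further in the vinyl member? N1-C8 has made 39% of its change in bond order at the transition state of the vinyl member, and N7-C2 has made 36% of its change in bond order. N1-C8 and N7-C2 are about equally far along at the transition state of the vinyl member. We put the same question to the 4-nitrophenyl member. N1-C8 has made 38% of its change in bond order at the transition state of the 4-nitrophenyl member, and N7-C2 has made 37% of its change in bond order. N1-C8 and N7-C2 are about equally far along at the transition state of the 4-nitrophenyl member. The two members with a group meta to N1 remain. On average the two forming bonds stand at 38% of their change in bond order at the transition state of the 3-cyanophenyl member, and on average the two forming bonds stand at 37% of their change in bond order at the transition state of the 3-nitrophenyl member.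

How evenly do the bonds change across the series? The calculation finds a synchronicity of 0.99 at the transition state of the 3-cyanophenyl member and a synchronicity of 0.96 at the transition state of the vinyl member. Beside them we write a synchronicity of 1.00 at the transition state of the 4-nitrophenyl member and a synchronicity of 0.99 at the transition state of the 3-nitrophenyl member.

One distance remains to write down, the gap between N7 and C2. The optimised structures have N7-C2 at 2.12 Å at the transition state of the 3-cyanophenyl member and N7-C2 at 2.15 Å at the transition state of the vinyl member. Next to these come N7-C2 at 2.12 Å at the transition state of the 4-nitrophenyl member and N7-C2 at 2.13 Å at the transition state of the 3-nitrophenyl member.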